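`O=C(C(F)(F)F)/[C:5]([CH:7]=[CH2:11])=[CH:2]/[CH:3]=[CH:4]\[CH3:8]`

On the left of the board we have a methyl carbon, C8, sitting on C4 at one end of the chain, a methylene end, C11, sitting on C7 at the other, and a trifluoroacetyl group on C5, the carbon that also carries C7: `O=C(C(F)(F)F)/[C:5]([CH:7]=[CH2:11])=[CH:2]/[CH:3]=[CH:4]\[CH3:8]>>O=C(C(F)(F)F)[C:5](=[CH:7]/[CH3:11])/[CH:2]=[CH:3]\[CH:4]=[CH2:8]`.

Reading the two sides, we see H8 leave C8 and arrive on C11, so H8-C8 breaks and H8-C11 forms. Along the chain, C8-C4 rises to a double bond, C3-C2 rises to a double bond and C5-C7 rises to a double bond. Meanwhile C4-C3 drops to a single bond, C2-C5 drops to a single bond and C7-C11 drops to a single bond.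

The step drawn here, read from left to right, is a [1,7]-sigmatropic hydrogen shift.

What should this cost us? The forecaster reasoned that the chain should be flexible enough to bring C8 within reach of C11. The forecaster argued that the six pi electrons and the two of the breaking bond should form one cyclic array. It reasoned that the trifluoroacetyl group should help the transition state somewhat by accepting charge. The forecaster expected a barrier somewhat below that of a simple sigma bond migration.

And the balance between the two sides? The forecaster reasoned that the trifluoroacetyl group should hardly touch it. It mistakenly saw a slightly more substituted enone in the product, though the enone's double bond is trisubstituted in both reactant and product, and it expected a step marginally downhill.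

Now we want energies on the board, and we fix the convention: what follows is electronic energy at ωB97M-V/def2-TZVP on geometries from B3LYP-D3(BJ)/def2-SVP in the gas phase wherever nothing else is named, with each barrier counted from the reactant at its lowest located minimum. For our saddle point the calculation gives a 24.7 kcal/mol barrier in electronic energy above the reactant at its lowest located minimum at ωB97M-V/def2-TZVP//B3LYP-D3(BJ)/def2-SVP in the gas phase.

The blind forecast of 28.0 kcal/mol for the barrier in electronic energy above the reactant at its lowest located minimum at ωB97M-V/def2-TZVP//B3LYP-D3(BJ)/def2-SVP in the gas phase came out 3.3 kcal/mol too high.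

Let us walk through the other kinds of energy. First on the ladder comes a 22.5 kcal/mol barrier in electronic energy with zero-point energy above the reactant at its lowest located minimum at ωB97M-V/def2-TZVP//B3LYP-D3(BJ)/def2-SVP in the gas phase.

By the enthalpy of activation we mean the heat content of the saddle point minus that of the reactant, with zero-point and thermal motion counted in. On that rung we write down a 21.5 kcal/mol barrier in enthalpy above the reactant at its lowest located minimum at ωB97M-V/def2-TZVP//B3LYP-D3(BJ)/def2-SVP in the gas phase. The next rung carries a 24.3 kcal/mol barrier in free energy (harmonic, 1 atm) above the reactant at its lowest located minimum at ωB97M-V/def2-TZVP//B3LYP-D3(BJ)/def2-SVP in the gas phase. With the low modes treated after Grimme, we have a 23.9 kcal/mol barrier in free energy (low modes after Grimme, 1 atm) above the reactant at its lowest located minimum at ωB97M-V/def2-TZVP//B3LYP-D3(BJ)/def2-SVP in the gas phase. The standard state comes next, with a 24.3 kcal/mol barrier in free energy (harmonic, 1 M) above the reactant at its lowest located minimum at ωB97M-V/def2-TZVP//B3LYP-D3(BJ)/def2-SVP in the gas phase. Under the low-mode treatment, that standard state gives a 23.9 kcal/mol barrier in free energy (low modes after Grimme, 1 M) above the reactant at its lowest located minimum at ωB97M-V/def2-TZVP//B3LYP-D3(BJ)/def2-SVP in the gas phase.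

From where are we counting? Everything so far starts from the reactant at its lowest located minimum. The minimum at the reactant end of the path is a starting point of its own, and from there we have a 22.6 kcal/mol barrier in electronic energy above the minimum at the reactant end of the path at ωB97M-V/def2-TZVP//B3LYP-D3(BJ)/def2-SVP in the gas phase.

Where does the step lead us? The path shows a reaction energy of -1.5 kcal/mol in electronic energy between the minima at the two ends of the path at ωB97M-V/def2-TZVP//B3LYP-D3(BJ)/def2-SVP in the gas phase. Its two ends also show a reaction energy of -1.1 kcal/mol in electronic energy between the minima at the two ends of the path at B3LYP-D3(BJ)/def2-SVP in the gas phase. The two sides have a reaction energy of -2.6 kcal/mol in electronic energy between the separate, relaxed molecules of the two sides at ωB97M-V/def2-TZVP//B3LYP-D3(BJ)/def2-SVP in the gas phase.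

The blind forecast of -1.0 kcal/mol for the reaction energy in electronic energy between the separate, relaxed molecules of the two sides at ωB97M-V/def2-TZVP//B3LYP-D3(BJ)/def2-SVP in the gas phase came out 1.6 kcal/mol too high, which counts as a hit.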